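`c1coc([C:3]([C:4]2=[C:8]([CH3:7])CCC2)=[O:5])c1>>c1coc(/[C:3](=[C:4]2\CCC[C:8]2=[CH2:7])[OH:5])c1`

`C1C[C:8]([CH3:7])=[C:4]([C:3](C2CC2)=[O:5])C1>>C1C[C:8](=[CH2:7])/[C:4](=[C:3](/C2CC2)[OH:5])C1`

Read from left to right, both reactions drawn here are of one class: each is a [1,5] sigmatropic shift of hydrogen from a methyl group, cis to the carbonyl group, to the oxygen of an enone or enal, giving a dienol.

One group separates the two structures: the 2-furyl member carries a furan ring where the cyclopropyl member carries a three-membered carbon ring. Each ring is bonded through one of its carbons to the carbonyl carbon of a ketone. Everything else in the two reactants is the same: each is a cyclopentene with the ketone on one alkene carbon and a methyl group on the other. In the labels, C3 is the carbonyl carbon, O5 its oxygen, C4 the alkene carbon bearing C3, C8 the alkene carbon bearing the methyl carbon C7, and H7 the hydrogen that moves. In both reactions H7-O5 forms and H7-C7 breaks. Along the chain between those two atoms, C7-C8 rises to a double bond, C8-C4 drops to a single bond, C4-C3 rises to a double bond, and C3-O5 drops to a single bond. The varied group stands on C3, which is in neither H7-O5 nor H7-C7 and is bonded directly to O5, the atom that gains H7. Each product is a dienol, with a hydroxyl group on C3 and a methylene end on the ring at C8.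

The zero of both barriers is the reactant at its lowest located minimum; the numbers compared are barriers at B3LYP-D3(BJ)/def2-SVP in the gas phase; the geometries come from B3LYP-D3(BJ)/def2-SVP for both kinds of energy, the harmonic frequencies from the same level; at 1.0 kcal/mol or less a gap counts as too close to call; the zero-point-corrected energy is the electronic energy plus the zero-point energy of the harmonic vibrations. In electronic energy the barrier is 28.5 kcal/mol for the 2-furyl member and 29.6 kcal/mol for the cyclopropyl member: the two lie 1.1 kcal/mol apart, and the 2-furyl member has the lower barrier. The 2-furyl member comes to a barrier of 25.7 kcal/mol in the zero-point-corrected energy, the cyclopropyl member to one of 26.9 kcal/mol; the gap is 1.2 kcal/mol, and the lower barrier is the 2-furyl member's. The barriers move by -2.8 kcal/mol for the 2-furyl member and by -2.7 kcal/mol for the cyclopropyl member between electronic energy and the zero-point-corrected energy; the gap, the cyclopropyl member's barrier less the 2-furyl member's, goes from +1.1 kcal/mol to +1.2 kcal/mol: a move of 0.1 kcal/mol. For the 199 pairs counted in this class, which 138 reactions make up, a gap moves by 0.1 kcal/mol in the median where a barrier moves by 2.7 kcal/mol (sizes alone), and by 0.1 kcal/mol or less in eight pairs of ten; 77 of the pairs have a gap that is called in electronic energy: in the zero-point-corrected energy the order is kept in 73 of these, turned round in none and too close to call in 4; this pair is among those counted. If a further pair of this class is in question, what the gap is in electronic energy serves as the estimate in the zero-point-corrected energy, and eight of ten stay within 0.1 kcal/mol of that; against a gap's 0.1 kcal/mol, a barrier's own median move is 2.7 kcal/mol: twice as much or more; none of these numbers says how accurate the harmonic treatment is. The gap of this pair moves by 0.1 kcal/mol, which lies within the 0.1 kcal/mol that covers eight cases of ten; the order of the two holds, with the 2-furyl member the lower in electronic energy as in the zero-point-corrected energy.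

How often such an estimate holds was counted on some computed cases of the class; for further cases it may hold less often.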